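Let us put the step on the board: `COB(OC)[C@@H]1[C@@H](C)[C@H:4]2[C:2](=O)[O:3][C@@H:8]1[CH:9]=[CH:5]2>>O=[C:2]=[O:3].COB(OC)[C@@H]1[C@@H](C)[CH:4]=[CH:5][CH:9]=[CH:8]1`. We start with the two bridgehead carbons, C4 and C8. C4 carries the ester carbonyl carbon C2, and C8 carries the ring oxygen O3, so the ester group links the two. The carbon next to C8 bears the dimethoxyboryl group, and the carbon next to C4 bears a methyl group. C5 and C9, joined by a double bond, form the other bridge between C4 and C8. Two bonds have to break, C4-C2 and C8-O3, and carbon dioxide leaves. Reading across to the products, C4-C5 rises to a double bond, C9-C8 rises to a double bond, C5-C9 drops to a single bond, and O3-C2 rises to a double bond in the carbon dioxide. The step drawn here, read from left to right, is a retro-Diels-Alder loss of carbon dioxide from the bicyclic adduct of a 2-pyrone and an alkene.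

We have the saddle point and the minima on both sides as optimised at B3LYP-D3(BJ)/def2-SVP in the gas phase. Two things stand open on the board. How high is the barrier at that level? And what number do we get at the other levels on those geometries? On this board, energies are given in electronic energy at B3LYP-D3(BJ)/def2-SVP in the gas phase, unless something else is named, and a barrier is counted from the reactant at its lowest located minimum. The calculation gives the step a 30.1 kcal/mol barrier in electronic energy above the reactant at its lowest located minimum at B3LYP-D3(BJ)/def2-SVP in the gas phase. For the change from adduct to products, we find a reaction energy of -1.8 kcal/mol in electronic energy between the separate, relaxed molecules of the two sides at B3LYP-D3(BJ)/def2-SVP in the gas phase.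

Now we keep those geometries and take single points, one basis set after another. The first single point gives the step a 29.6 kcal/mol barrier in electronic energy above the reactant at its lowest located minimum at B3LYP-D3(BJ)/6-31G(d)//B3LYP-D3(BJ)/def2-SVP in the gas phase. For the change from adduct to products, it has a reaction energy of -0.1 kcal/mol in electronic energy between the separate, relaxed molecules of the two sides at B3LYP-D3(BJ)/6-31G(d)//B3LYP-D3(BJ)/def2-SVP in the gas phase. Going from B3LYP-D3(BJ)/def2-SVP to B3LYP-D3(BJ)/6-31G(d)//B3LYP-D3(BJ)/def2-SVP, in electronic energy in the gas phase, moves the barrier, counted from the reactant at its lowest located minimum, by 0.5 kcal/mol, which counts as about the same.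

Which barrier comes with the remaining level? This single point gives the step a 27.7 kcal/mol barrier in electronic energy above the reactant at its lowest located minimum at B3LYP-D3(BJ)/def2-TZVP//B3LYP-D3(BJ)/def2-SVP in the gas phase. For adduct and products, we find a reaction energy of -8.0 kcal/mol in electronic energy between the separate, relaxed molecules of the two sides at B3LYP-D3(BJ)/def2-TZVP//B3LYP-D3(BJ)/def2-SVP in the gas phase. Going from B3LYP-D3(BJ)/def2-SVP to B3LYP-D3(BJ)/def2-TZVP//B3LYP-D3(BJ)/def2-SVP, in electronic energy in the gas phase, lowers the barrier, counted from the reactant at its lowest located minimum, by 2.4 kcal/mol. Outside that comparison, ωB97M-V/def2-TZVP, which benchmarks usually find more accurate, gives this step a barrier of 37.4 kcal/mol and a reaction energy of -0.4 kcal/mol on the same geometries.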